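In `CC(=O)OC[N+:8]([BH3-:5])=[CH2:1]>>CC(=O)OC[N:8]([BH2:5])[CH3:1]`, the bond to be made is H5-C1 and the bond to be broken is B5-H5. The step drawn here, read from left to right, is a hydride shift from boron to carbon in the Lewis adduct of a borane and an imine. The step starts from the Lewis adduct of the borane and the imine, and the B-N bond stays; the saddle point and the path are computed here for that adduct alone, in the gas phase. The reactant `[BH3-:5][N+:8](=[CH2:1])COC(C)=O` carries opposite formal charges on two neighbouring atoms: B5 is negative and N8 positive. B5 bears three hydrogens, H5 among them, and its bond to N8. N8 has three partners: B5, C1 through a double bond, and a methylene carbon whose other bond runs to the oxygen of an acetate ester. C1 is a terminal methylene carbon with two hydrogens. In the product `[BH2:5][N:8]([CH3:1])COC(C)=O`, C1 is a methyl carbon holding the new H5-C1 bond, C1-N8 drops to a single bond, B5 bears two hydrogens, and B5 and N8 are formally uncharged. On geometries from B3LYP-D3(BJ)/def2-SVP throughout: electronic energies in the gas phase, with barriers from the reactant at its lowest located minimum. The barrier of this step: 27.7 kcal/mol at B3LYP-D3(BJ)/def2-SVP; 27.3 kcal/mol at B3LYP-D3(BJ)/def2-TZVP; the move, -0.4 kcal/mol. In its class the 108 steps computed alike have a median move of +0.3 kcal/mol; the middle eight tenths reach from -0.4 kcal/mol to +0.7 kcal/mol: this step lies at the lower edge of that span. The class's median move is small, +0.3 kcal/mol, so it is the allowance that counts; the B3LYP-D3(BJ)/def2-TZVP barrier of a next step computed alike is estimated from its B3LYP-D3(BJ)/def2-SVP barrier by adding the class's median, and 0.7 kcal/mol is the allowance: it held in eight of ten or more of these steps. Taken as it is, this step's barrier at B3LYP-D3(BJ)/def2-SVP misses the one at B3LYP-D3(BJ)/def2-TZVP by 0.4 kcal/mol; with the median added it reads 28.0 kcal/mol and misses by 0.7 kcal/mol: within the allowance; for this one step adding the median widens the miss. The 108 steps counted include this step.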